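`CC(=O)NC[C@H]1CN(c2ccc([C:4](CF)=[O:1])cc2)C(=O)O1.[FeH2:5]<-1<-2(<-[P](CC[NH:6]2CC[P:2]1(C(C)C)C(C)C)(C(C)C)C(C)C)<-[C-]#[O+]`

Start with what does not change: the cyclic carbamate with its acetamide side chain, the benzene ring, the fluoromethyl group on C4, and H5a on Fe5 appear on both sides of the step. Here is that step, an aryl fluoromethyl ketone meeting an iron pincer dihydride: `CC(=O)NC[C@H]1CN(c2ccc([C:4](CF)=[O:1])cc2)C(=O)O1.[FeH2:5]<-1<-2(<-[P](CC[NH:6]2CC[P:2]1(C(C)C)C(C)C)(C(C)C)C(C)C)<-[C-]#[O+]>>CC(=O)NC[C@H]1CN(c2ccc([C@H:4](CF)[O-:1])cc2)C(=O)O1.[FeH+:5]<-1<-2(<-[P:2](CC[NH:6]2CC[P]1(C(C)C)C(C)C)(C(C)C)C(C)C)<-[C-]#[O+]`. The neural network potential OrbMol v2 supplied both geometries and energies. In the drawing an arrow marks a bond for which the ligand gives both electrons. The two drawn molecules form a single complex at the start. What sits on the metal? The ligands on Fe5 at the start include carbon monoxide and an amine pincer with two diisopropylphosphino arms. H5a and H5b also sit on Fe5 as hydrides. The step is the shift of a hydride from a pincer complex of iron to a carbonyl group, as far as the ion pair. What changes? In the drawing C4-H5b forms while Fe5-H5b breaks.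

The forecaster saw the drawing, the kind of step, the method and a note on the starting form, and no number. The forecaster read H5a and H5b as hydrides trans to each other, each pushing hard on the other, and took H5b to be unusually hydridic and loosely held. It reasoned that carbon monoxide, trans to N6, drew off some electron density, yet the iron stayed rich, and that the phosphine arms donated strongly while shielding the metal, which left the ketone only an outer-sphere path, with C4 approaching H5b from the side of the pincer. It judged H6 the key secondary feature, able to preorganise the pair and stabilise the developing alkoxide through its hydrogen bond to O1, though it noted that this bond already existed at the start and expected its benefit to the barrier to be only partial. At C4, it expected the fluorine on the neighbouring carbon to withdraw electrons and stabilise the forming alkoxide, and the para nitrogen, its electrons shared with the carbamate carbonyl, to offset this only slightly. It reasoned that separating charge in the gas phase cost energy, working against the strong donor and the activated ketone, and judged that only electrostatic attraction and hydrogen bonding held the ion pair together. The forecaster settled on a modest barrier and a roughly central, slightly early saddle point, with H5b stretched away from Fe5 and still far from C4.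

What did the calculation find? C4-H5b is 1.67 Å at the saddle point, and Fe5-H5b is 1.66 Å at the saddle point. The guess for C4-H5b at the saddle, 1.63 Å, came out 0.04 Å too short, and the forecast of 1.65 Å for Fe5-H5b at the saddle proved 0.01 Å too short. O1···H6 is 1.96 Å at the saddle, and N6-H6 comes to 1.03 Å at the transition state. O1-C4 is 1.25 Å at the saddle point, and Fe5-H5a measures 1.54 Å in the transition structure. Fe5-N6 is 2.06 Å at the saddle point, and Fe5-P2 is 2.21 Å in the transition structure. OrbMol v2 approximates ωB97M-V/def2-TZVPD, and a small network trained at that level on like steps corrected the electronic energies. The complex was taken as a singlet throughout, and the electronic energies contain no zero-point energy, while a hydrogen moves in this step. Gas-phase electronic energy is meant, measured from the starting form. The path passes through a saddle point 6.2 kcal/mol above the start. The barrier is counted from one conformer and arrangement of the partners, and a lower one is not ruled out. The forecast of 10.0 kcal/mol for the barrier ended up 3.8 kcal/mol too high. How does the end compare with the start? The end minus the start comes to 0.4 kcal/mol, and the two count as level. At the end H5b still bridges to Fe5, though the drawing shows no bond. H6 stays on N6, and at the end it holds O1 in an ion pair, and its own move was not followed. Bond lengths at the start and the end are left out, as too few were checked.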